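What is the barrier of the step `c1(OC)cccc(-c2c([c:5]c(N(C[CH:6]=[CH2:4])C(=O)/C(=C(/C)O)C#N)c(c2)F)OCc2c(cccc2)F)c1>>c1cc(F)c(cc1)COc1[c:5]2c(N(C(/C(=C(\O)C)C#N)=O)C[C@H:6]2[CH2:4])c(F)cc1-c1cc(OC)ccc1`, how long is the forming bond at its transition state, and where does the step finish?

C5 is the aryl carbon that bears the open valence. It sits between the ring carbon carrying the nitrogen and the ring carbon carrying the fluorobenzyloxy group. The nitrogen carries the allyl group, whose internal alkene carbon is C6 and whose terminal methylene is C4. The nitrogen also carries an acyl group with the cyano group and an enol hydroxyl. The C6-C5 bond forms, and C4-C6 drops to a single bond. The product drawn has its open valence on C4. The drawing shows a closure of a five-membered ring by an aryl radical onto an allyl group.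

From these structures one would expect a strongly exothermic closure, since a very reactive aryl radical and a pi bond give way to a new sigma bond. The forecaster reasoned that the transition state should therefore be early. The forecaster expected the main cost to come from geometry, as the allyl arm would have to swing C6 toward the in-plane orbital at C5. It thought that freezing the rotations of the allyl arm would add an entropic penalty in free energy. The forecaster reasoned that an early step would keep the forming C6-C5 bond long and that the tether would pull it slightly tighter than in intermolecular additions.

The optimised structures show C6-C5 measuring 2.34 Å at the transition state and C6-C5 measuring 1.53 Å at the product end of the path. The blind forecast of 2.31 Å for C6-C5 in the transition structure proved 0.03 Å too short. For the alkene bond, the computed structures have C4-C6 of length 1.32 Å at the start of the path, C4-C6 measuring 1.34 Å at the saddle and C4-C6 measuring 1.48 Å in the path's last minimum.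

Now the energies: barriers count from the reactant-side minimum, as gas-phase free energy (low modes after Grimme, 298 K, 1 atm). The source of both energies and geometries is OrbMol v2, a neural network potential. The calculation assigns this closure a 4.1 kcal/mol barrier. As for the climb, the blind forecast of 6.0 kcal/mol for the barrier turned out 1.9 kcal/mol too high. The step as a whole comes out with a -32.0 kcal/mol reaction energy, from start to end of the path. The barrier is that of a single starting conformer. The potential imitates ωB97M-V with def2-TZVPD.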